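Which bonds change in `CN=[C:5]=[N:8]COC.[O:4]=[CH:2][OH:7]>>C/N=[C:5](/[NH:8]COC)[O:4][CH:2]=[O:7]`, and what is its reaction energy?

Start with the bonds: N8-H7 and C5-O4 have to be made, and O7-H7 has to be broken. As drawn, from left to right, this step is an addition of a carboxylic acid to a carbodiimide over a ring of six, giving the O-acylisourea. On the left stand two molecules. The carbodiimide `CN=[C:5]=[N:8]COC` has its central carbon, C5, held between two nitrogens by two double bonds; one nitrogen carries a methyl group, and the other, N8, carries a methoxymethyl group. Its partner is formic acid, `[O:4]=[CH:2][OH:7]`, in which O4 is the carbonyl oxygen on C2 and O7 is the hydroxyl oxygen that holds H7. On the right stands one molecule, `C/N=[C:5](/[NH:8]COC)[O:4][CH:2]=[O:7]`. H7 has passed from O7 to N8, which carries it beside the methoxymethyl group. The oxygen now joined to C5 is O4, the former carbonyl oxygen of the acid, and O7 has no bond to C5. N8-C5 drops to a single bond. O4-C2 drops to a single bond as well, and C2-O7 rises to a double bond. C2, with its hydrogen, is now a formate group on O4, with O7 as its carbonyl oxygen. The ring named in the class runs through H7, O7, C2, O4, C5 and N8.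

Everything here is at B3LYP-D3(BJ)/def2-SVP in the gas phase, the geometries and harmonic frequencies too; in this class two molecules become one; both reaction energies are differences between the separate, relaxed molecules of the two sides, product side less reactant side. In electronic energy the reaction energy is -21.2 kcal/mol, with zero-point energy -18.2 kcal/mol: this step's correction comes to +3.0 kcal/mol. The correction is a change in zero-point energy, the energy that every vibration keeps even at absolute zero: two molecules end as one, so free motion has turned into further vibrations, and the product side holds more zero-point energy. For the 30,156 computed steps of whatever class in which two molecules become one, the largest with 28 non-hydrogen atoms, the median correction is +4.5 kcal/mol, four in five from +3.4 kcal/mol to +5.6 kcal/mol; so the rule by the count of molecules reads, for a step of no known class: its electronic reaction energy plus 4.5 kcal/mol, with 1.1 kcal/mol as the margin. That margin comes from the classes counted, most of them cycloadditions, and holds less often outside them. Counting this class alone, 71 steps give a median correction of +2.7 kcal/mol, four in five between +2.5 kcal/mol and +3.0 kcal/mol; this step's own correction lies at the upper end of that range. Knowing the class sharpens the estimate: add 2.7 kcal/mol to the electronic reaction energy of a further step to reach the one with zero-point energy, margin 0.3 kcal/mol, that range's farthest reach from its median, which covers at least four in five of the counted steps; neither margin says how accurate a reaction energy is at this level: each measures the spread of the correction. For this step the estimate by the count of molecules is -16.7 kcal/mol, the computed value -18.2 kcal/mol: 1.5 kcal/mol away, outside the count's margin of 1.1 kcal/mol. With the class known, -21.2 kcal/mol plus 2.7 kcal/mol comes to -18.5 kcal/mol, which leaves 0.3 kcal/mol to the computed -18.2 kcal/mol, inside the class's margin of 0.3 kcal/mol; here the class's rule comes nearer.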